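Two bonds have to be made and none has to be broken outright in `Fc1ccc([N:1]=[N+:4]=[N-:7])cc1.C[C:6]#[C:8]CO>>C[c:6]1[n:7][n:4][n:1](-c2ccc(F)cc2)[c:8]1CO`. The new bonds are N1-C8 and N7-C6. What is given up elsewhere is bond order, at N4-N7 inside the azide chain and at C8-C6 inside the alkyne.

The azide is a chain of three nitrogen atoms. N1 is bonded to a ring carbon of the para-fluorophenyl group and to N4. N4 stands in the middle of the chain and bears the formal positive charge, and N7 is the end of the chain and bears the formal negative charge. In the alkyne, C6 carries a methyl group, C8 carries a hydroxymethyl group, and a triple bond joins the two carbons. The two ends of the alkyne differ, so the two ends of the azide chain can meet them in two orientations, and the product as drawn is one of these.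

In that product N1 is bonded to C8, and the para-fluorophenyl and hydroxymethyl groups stand on neighbouring ring atoms. C6, with its methyl group, is bonded to N7. Read round the ring, the atoms run C6, N7, N4, N1, C8, and a five-membered ring, a triazole, is closed. C6 and C8 each start with two neighbours and end with three. N7 starts with one and ends with two, and N1 starts with two and ends with three. The formal charges of the azide chain are gone as drawn, for N4 and N7 bear none in the product. The carbon-fluorine bond, the methyl group and the hydroxyl group stand outside the bonds that change.

What the drawings leave open is how high the barrier of this step stands. Each number in a solvent rests on single points at the gas-phase geometries, in electronic energy at B3LYP-D3(BJ)/def2-SVP, and is set against the gas phase; the barrier is counted from the complex of the two partners; up to 0.5 kcal/mol counts as about the same. The calculation gives a barrier of 22.1 kcal/mol in the gas phase. For acetonitrile, the conductor-like model raises the barrier by 0.8 kcal/mol; SMD raises it by 0.7 kcal/mol. For toluene, the conductor-like model raises the barrier by 0.5 kcal/mol; SMD raises it by 0.5 kcal/mol: both count as about the same as in the gas phase. Acetonitrile and toluene leave the barrier about where the other does, 0.3 kcal/mol apart, both in the conductor-like model. By charge is meant the IAO charge. The labelled atoms are N1, N4 and N7 of the azide chain and C6 and C8 of the alkyne; at them N1-C8 and N7-C6 form, and the bond order falls at N4-N7 and C8-C6. The labelled atoms bear 0.24 e less charge, whatever its sign, at the transition state than at the reactant end of the path. In every 100 steps computed alike whose labelled atoms bear over 0.10 e less charge, signs aside, at the transition state, acetonitrile in the conductor-like model lowers the barrier in 31, raises it in 33 and leaves it about the same in 36: this step belongs to the 33 with the higher barrier; in SMD acetonitrile raises this step's barrier.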